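In the reaction `CN(C)C(=O)[CH:3]=[N+:4]=[N-:5].c1coc([C:7]#[CH:9])n1>>CN(C)C(=O)[C@@H:3]1[N:4]=[N:5][C:7](c2ncco2)=[CH:9]1`, C3 carries one hydrogen and a dimethylamide group, whose carbonyl carbon is bonded directly to C3 and whose nitrogen bears two methyl groups. C3 is the carbon of a diazo group, which runs through N4, with the formal positive charge, to N5 at the end of the chain, with the formal negative charge. The second molecule is an oxazole with an ethynyl group on the ring carbon that lies between the ring oxygen and the ring nitrogen. That ring carbon is bonded to C7, the inner carbon of the triple bond, and C9, the outer carbon, carries one hydrogen. Two bonds form: C3-C9 joins the diazo carbon to the outer alkyne carbon, and N5-C7 joins the end nitrogen to the carbon that bears the oxazole ring. C3-N4 drops to a single bond, and the triple bond C9-C7 drops to a double bond. In the product a new ring of five atoms joins C3, N4, N5, C7 and C9; the formal charges are gone, C3 is a stereocentre with four single bonds, and C7 and C9 are the two ends of the new ring's carbon-carbon double bond. The numbers of 48 reactions of our own computing, each, as drawn, a 1,3-dipolar cycloaddition of a diazo compound to an alkyne, stand together on a card (a summary in numbers, counted over reactions of one class) of this reaction's class; they all pair a diazo compound with a terminal alkyne; of each the card counts the path that bonds the substituted carbon of the alkyne to the nitrogen end of the dipole. Among the card's reactions the group on the diazo carbon and the group on the triple bond change; that is all in which they differ as drawn. All energies here are electronic, at ωB97M-V/def2-TZVP//B3LYP-D3(BJ)/def2-SVP in the gas phase, and a barrier is measured from the separated molecules. Eight of ten barriers of the card lie between 11.1 kcal/mol and 18.4 kcal/mol; the median is 15.1 kcal/mol. On its own members, one left out at a time, the card's estimate errs by 2.2 kcal/mol on the mean and stays within two kcal/mol for 44% of them. Estimated from the other members alone, this reaction's barrier is 15.1 kcal/mol. For this reaction the calculation gives a barrier of 18.4 kcal/mol. Held against the range that eight in ten of the card's barriers fill, this barrier lies at its upper edge, within 0.1 kcal/mol of that end. The estimate missed by 3.3 kcal/mol, too low; that is larger than the card's mean error of 2.2 kcal/mol. At the saddle point, the card has C3-C9 between 2.15 Å and 2.25 Å in eight of ten reactions and estimates 2.21 Å; calculated: 2.10 Å; the card has N5-C7 between 2.30 Å and 2.54 Å in eight of ten reactions and estimates 2.38 Å; calculated: 2.50 Å.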